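Exam question: for the step `N#Cc1cccc([C@H:8]2[CH:3]=[CH:1][S:5]2)c1>>N#Cc1cccc(/[CH:8]=[CH:3]/[CH:1]=[S:5])c1`, trace the change from the reactant end of the path to the product end, and state where the transition state lies and how high the barrier is.

Answer: S5-C8 has to break. No bond between unconnected atoms has to form. Along the remaining ring bonds the drawing moves the double bond: S5-C1 rises to a double bond, C3-C8 rises to a double bond and C1-C3 drops to a single bond.

The reactant carries a four-membered ring with one sulfur atom and three carbon atoms. One ring carbon is saturated and bears a benzene ring, and that benzene ring has a cyano group in the meta position. In the labels, the saturated carbon is C8, its sulfur neighbour is S5, and C1 and C3 are the two carbons of the ring double bond. C1 is bonded to S5, and C3 is bonded to C8. The product is an open chain: the benzene ring stands on C8, then come C3 and C1, and S5 is the terminal atom of a carbon-sulfur double bond. The double bond between C8 and C3 is drawn trans, and the stereocentre drawn at C8 in the reactant is gone in the product.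

The step drawn here, read from left to right, is a four-electron ring opening of a 2H-thiete.

Two conventions are needed to follow the path. Unless something else is named, barriers are counted from the minimum at the reactant end of the path and given in electronic energy, in the gas phase, at B3LYP-D3(BJ)/def2-SVP. By bond order is meant the Wiberg bond order in the IAO basis, by charge the IAO charge.

The bond to look at along the way is S5-C8, the one that has to break. In the calculation, 27% into the stretch of the path in which the bonds change, the electronic energy at B3LYP-D3(BJ)/def2-SVP in the gas phase stands at 11.3 kcal/mol above the minimum at the reactant end of the path; S5-C8 is 2.22 Å long (bond order 0.80).

Where does the transition state lie? The transition state is reached at 59% of the stretch of the path in which the bonds change.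

And what are the energy, length and bond order of S5-C8 there? 59% into the stretch of the path in which the bonds change, the electronic energy at B3LYP-D3(BJ)/def2-SVP in the gas phase stands at 16.0 kcal/mol above the minimum at the reactant end of the path; S5-C8 is 2.48 Å long (bond order 0.54).

How high is the barrier? The calculation gives a 16.0 kcal/mol barrier in electronic energy above the minimum at the reactant end of the path at B3LYP-D3(BJ)/def2-SVP in the gas phase. Beside it stands a 23.5 kcal/mol barrier in electronic energy above the minimum at the reactant end of the path at ωB97M-V/def2-TZVP//B3LYP-D3(BJ)/def2-SVP in the gas phase.

Is the transition state early, central or late? Early or late is judged here by the bond order: the breaking bond has come 50% of its way at the transition state (early under 40%, late over 60%), which makes it central; the place on the way, in per cent of the stretch, is a second measure. The path has a single stage.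

On the other side of the transition state, S5-C8 is again the bond to look at. 97% into the stretch of the path in which the bonds change, the electronic energy at B3LYP-D3(BJ)/def2-SVP in the gas phase stands at 8.6 kcal/mol above the minimum at the reactant end of the path; S5-C8 is 2.76 Å long (bond order 0.18). The path goes on beyond the point at 97% of that stretch: the energy there is still 20.5 kcal/mol above the minimum at the product end of the path. The step as a whole has a reaction energy that comes to -11.9 kcal/mol in electronic energy between the minima at the two ends of the path at B3LYP-D3(BJ)/def2-SVP in the gas phase. With the geometries unchanged, a better level, ωB97M-V/def2-TZVP, gives this step a reaction energy of -4.1 kcal/mol.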